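`O=[C:1]=[CH:5]/[CH:7]=[CH:4]\[CH:8]=[CH:9]\C(F)(F)F`

Notes to self: one ketene, one saddle point, several levels. On the left, C1 is the ketene carbon, double-bonded to the oxygen and to C5. From C5 the chain runs on through C7, C4 and C8 to C9, each of these five carbons carrying one hydrogen. The trifluoromethyl group sits on C9, at the other end of the chain from the ketene, and it stays on C9 in the drawn product, right next to the carbonyl carbon C1.

The step as drawn: `O=[C:1]=[CH:5]/[CH:7]=[CH:4]\[CH:8]=[CH:9]\C(F)(F)F>>O=[C:1]1[CH:5]=[CH:7][CH:4]=[CH:8][C@@H:9]1C(F)(F)F`. The step drawn here, read from left to right, is a six-electron ring closure of a dienylketene to a cyclohexa-2,4-dienone.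

Reading the two sides against each other, C1-C9 forms, and that new bond closes a six-membered carbon ring. C5-C7 rises to a double bond, and so does C4-C8. C1-C5 drops to a single bond, as do C7-C4 and C8-C9.

The saddle point and the minima on both sides were optimised at B3LYP-D3(BJ)/def2-SVP in the gas phase. Every other level here is a single point on those geometries. Two open questions: how high is the barrier at the geometry's own level, and by how much does the number differ at each of the other levels?

Convention for these notes: unless something else is named, an energy here is an electronic energy at B3LYP-D3(BJ)/def2-SVP in the gas phase, and a barrier is counted from the minimum at the reactant end of the path. The ring closure has an 8.0 kcal/mol barrier in electronic energy above the minimum at the reactant end of the path at B3LYP-D3(BJ)/def2-SVP in the gas phase. Between the open chain and the ring, the calculation finds a reaction energy in electronic energy between the minima at the two ends of the path at B3LYP-D3(BJ)/def2-SVP in the gas phase that comes to -25.2 kcal/mol.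

Now swap the basis set and keep the density functional. The saddle point then stands at a 7.5 kcal/mol barrier in electronic energy above the minimum at the reactant end of the path at B3LYP-D3(BJ)/6-31G(d)//B3LYP-D3(BJ)/def2-SVP in the gas phase. For the two minima, this single point has a reaction energy in electronic energy between the minima at the two ends of the path at B3LYP-D3(BJ)/6-31G(d)//B3LYP-D3(BJ)/def2-SVP in the gas phase that comes to -26.4 kcal/mol. Set against B3LYP-D3(BJ)/def2-SVP, B3LYP-D3(BJ)/6-31G(d)//B3LYP-D3(BJ)/def2-SVP moves the barrier, counted from the minimum at the reactant end of the path, by 0.5 kcal/mol, which counts as about the same, both in electronic energy in the gas phase.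

Next, keep that basis set and swap the density functional. This single point has a 10.3 kcal/mol barrier in electronic energy above the minimum at the reactant end of the path at M06-2X/6-31G(d)//B3LYP-D3(BJ)/def2-SVP in the gas phase. The two minima are separated by a reaction energy in electronic energy between the minima at the two ends of the path at M06-2X/6-31G(d)//B3LYP-D3(BJ)/def2-SVP in the gas phase that comes to -28.2 kcal/mol. Set against B3LYP-D3(BJ)/def2-SVP, M06-2X/6-31G(d)//B3LYP-D3(BJ)/def2-SVP raises the barrier, counted from the minimum at the reactant end of the path, by 2.3 kcal/mol, both in electronic energy in the gas phase.

Two levels remain, each with a new density functional and a new basis set. The first of them has an 11.7 kcal/mol barrier in electronic energy above the minimum at the reactant end of the path at ωB97M-V/def2-TZVP//B3LYP-D3(BJ)/def2-SVP in the gas phase. Its entry for the two minima is a reaction energy in electronic energy between the minima at the two ends of the path at ωB97M-V/def2-TZVP//B3LYP-D3(BJ)/def2-SVP in the gas phase that comes to -25.6 kcal/mol. Set against B3LYP-D3(BJ)/def2-SVP, ωB97M-V/def2-TZVP//B3LYP-D3(BJ)/def2-SVP raises the barrier, counted from the minimum at the reactant end of the path, by 3.7 kcal/mol, both in electronic energy in the gas phase.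

The remaining one has an 11.9 kcal/mol barrier in electronic energy above the minimum at the reactant end of the path at ωB97X-D/6-311+G(d,p)//B3LYP-D3(BJ)/def2-SVP in the gas phase. Its entry for the two minima is a reaction energy in electronic energy between the minima at the two ends of the path at ωB97X-D/6-311+G(d,p)//B3LYP-D3(BJ)/def2-SVP in the gas phase that comes to -25.2 kcal/mol. Set against B3LYP-D3(BJ)/def2-SVP, ωB97X-D/6-311+G(d,p)//B3LYP-D3(BJ)/def2-SVP raises the barrier, counted from the minimum at the reactant end of the path, by 4.0 kcal/mol, both in electronic energy in the gas phase.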